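Start with what sits where in `CO[C:9](=[CH2:4])[CH2:6][CH2:7][C:1](c1ccccc1)=[CH2:5]`. C9 carries the methoxy group and the methylene end C4. C1 carries the phenyl group and the methylene end C5. C6 and C7 are the two methylene links of the chain: C6 is bonded to C9, C7 to C1. As drawn, C4-C9 and C1-C5 are the double bonds. C4-C5 forms and C6-C7 breaks. C9-C6 and C7-C1 each rise to a double bond, while C4-C9 and C1-C5 each drop to a single bond. The reacting atoms are C4, C9, C6, C7, C1 and C5, and at the transition state they form a ring of six atoms, a chair. In the product the methoxy group is still on C9 and the phenyl group still on C1, now with C6 and C7 as the methylene ends. Written without labels, the product is `C=C(CCC(=C)c1ccccc1)OC`, the same string as the reactant.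

As drawn, from left to right, this step is a Cope rearrangement.

The forecaster reasoned that the two sides were one compound with permuted labels. It reasoned that the reaction energy should therefore be zero. For the barrier, the forecaster pictured radical-like character on the central carbons of the array. The phenyl group on C1 was expected to spread that character into its ring. The methoxy group on C9 was expected to donate lone-pair density to that carbon, the other radical-like site. The forecaster thought both groups would stabilise the transition state relative to the diene. It assumed that their effects would be roughly additive. The forecaster expected a barrier below that of the unsubstituted parent by those two contributions.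

Now the convention for everything below: what follows is electronic energy at ωB97M-V/def2-TZVP on geometries from B3LYP-D3(BJ)/def2-SVP in the gas phase wherever nothing else is named, with each barrier counted from the reactant at its lowest located minimum.

On the balance between the two sides, the blind forecast of 0.0 kcal/mol for the reaction energy in electronic energy between the separate, relaxed molecules of the two sides at ωB97M-V/def2-TZVP//B3LYP-D3(BJ)/def2-SVP in the gas phase is exactly the calculated value and counts as a hit.

The height of the saddle point comes out as a barrier of 39.4 kcal/mol in electronic energy above the reactant at its lowest located minimum at ωB97M-V/def2-TZVP//B3LYP-D3(BJ)/def2-SVP in the gas phase. The blind forecast of 26.0 kcal/mol for the barrier in electronic energy above the reactant at its lowest located minimum at ωB97M-V/def2-TZVP//B3LYP-D3(BJ)/def2-SVP in the gas phase lies 13.4 kcal/mol under the calculated value.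

There is a second zero to count from, the minimum where the path begins. That count gives a barrier of 34.2 kcal/mol in electronic energy above the minimum at the reactant end of the path at ωB97M-V/def2-TZVP//B3LYP-D3(BJ)/def2-SVP in the gas phase.

Next, the same stationary points under other levels. The barrier in electronic energy above the reactant at its lowest located minimum in the gas phase, always with the saddle point and the minima on both sides as optimised at B3LYP-D3(BJ)/def2-SVP, comes to 32.6 kcal/mol at B3LYP-D3(BJ)/def2-SVP, 30.0 kcal/mol at PBE0-D3(BJ)/def2-SVP, 30.2 kcal/mol at PBE0-D3(BJ)/def2-TZVP, 37.6 kcal/mol at ωB97X-D/def2-TZVP and 39.4 kcal/mol at ωB97M-V/def2-TZVP.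

Set against the geometry's own level, the shifts come one by one. Going from B3LYP-D3(BJ)/def2-SVP to PBE0-D3(BJ)/def2-SVP//B3LYP-D3(BJ)/def2-SVP, in electronic energy in the gas phase, lowers the barrier, counted from the reactant at its lowest located minimum, by 2.5 kcal/mol. Likewise, going from B3LYP-D3(BJ)/def2-SVP to PBE0-D3(BJ)/def2-TZVP//B3LYP-D3(BJ)/def2-SVP, in electronic energy in the gas phase, lowers the barrier, counted from the reactant at its lowest located minimum, by 2.4 kcal/mol. And going from B3LYP-D3(BJ)/def2-SVP to ωB97X-D/def2-TZVP//B3LYP-D3(BJ)/def2-SVP, in electronic energy in the gas phase, raises the barrier, counted from the reactant at its lowest located minimum, by 5.0 kcal/mol.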